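On seeing `CCC[C:1](/[CH:9]=[CH:2]\[CH3:6])=[O:7]>>CCC/[C:1](=[CH:9]/[CH:2]=[CH2:6])[OH:7]`, the forecaster thought that the methyl carbon C6 would stand close to O7. As drawn, from left to right, this step is a [1,5] sigmatropic shift of hydrogen from a methyl group, cis to the carbonyl group, to the oxygen of an enone or enal, giving a dienol. The reactant `[CH3:6]/[CH:2]=[CH:9]\[C:1](=[O:7])CCC` is a ketone with a propyl group on C1, and the product `[CH2:6]=[CH:2]/[CH:9]=[C:1](\[OH:7])CCC` is its dienol. In the drawing, C6 is a methyl carbon on C2, and C2 is joined through C9 to the carbonyl carbon C1, which also bears O7. H6-C6 breaks and H6-O7 forms. C6-C2 rises to a double bond, C2-C9 drops to a single bond, C9-C1 rises to a double bond, and C1-O7 drops to a single bond.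

The forecaster assumed that this arrangement would allow a cyclic transition state at no cost beyond some flattening of the chain. The forecaster reasoned that the step would be uphill. A carbonyl group with one carbon-carbon double bond should be more stable than an enol hydroxyl with a conjugated diene, so the dienol should lie well above the ketone. The forecaster inferred that the transition state would then sit toward the product side. It expected a late transition state, with H6-C6 stretched a good deal and H6-O7 already rather short. The forecaster judged related hydrogen shifts between carbon termini in open-chain dienes to be the starting point for the barrier. It judged oxygen a somewhat better partner for hydrogen than carbon, but it expected the uphill energy balance to push the barrier up. The forecaster concluded with one figure for the barrier and one distance each for H6-C6 and H6-O7.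

What does the calculation say on these points? Energy comes first. Unless the sentence names something else, read every energy as electronic energy at ωB97X-D/def2-SVP on geometries from B3LYP-D3(BJ)/def2-SVP in the gas phase and every barrier as measured from the minimum at the reactant end of the path. For the whole step the calculation gives an 11.6 kcal/mol reaction energy between the minima at the two ends of the path, in electronic energy at ωB97X-D/def2-SVP//B3LYP-D3(BJ)/def2-SVP in the gas phase. The climb to the transition state comes out as a barrier of 30.1 kcal/mol above the minimum at the reactant end of the path, in electronic energy at ωB97X-D/def2-SVP//B3LYP-D3(BJ)/def2-SVP in the gas phase. The blind forecast of 41.0 kcal/mol for the barrier in electronic energy above the minimum at the reactant end of the path at ωB97X-D/def2-SVP//B3LYP-D3(BJ)/def2-SVP in the gas phase turned out 10.9 kcal/mol too high.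

The geometry of the saddle point is the next question, and the bond that breaks is a natural place to begin. The methyl group of the reactant starts from an H6-C6 distance of 1.09 Å at the reactant end of the path. The optimised saddle point has an H6-C6 distance of 1.40 Å at the transition state. The forecast of 1.38 Å for H6-C6 turned out 0.02 Å too short, which counts as a hit. On the oxygen side, the same structure has an H6-O7 distance of 1.25 Å. The forecast of 1.25 Å for H6-O7 turned out exactly right, which counts as a hit. The dienol has an H6-O7 distance of 0.97 Å at the product end of the path.

The character of the transition state remains to be described. The charges are IAO charges and the bond orders are of Wiberg's kind, in the IAO basis, at B3LYP-D3(BJ)/def2-SVP. H6 carries 0.17 e on H6 at the reactant end of the path and then 0.27 e on H6 at the transition state. C6 bears -0.40 e on C6 at the reactant end of the path and then -0.46 e on C6 at the transition state. O7 bears -0.42 e on O7 at the reactant end of the path and then -0.43 e on O7 at the transition state. Among the heavy atoms, the transition state has C6-C2 with a bond order of 1.39 and C9-C1 with a bond order of 1.35. The other two bonds of the chain come with C2-C9 with a bond order of 1.43 and C1-O7 with a bond order of 1.42. The bonds to the moving hydrogen show H6-C6 with a bond order of 0.43 and H6-O7 with a bond order of 0.42.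

How far have these two bonds come? H6-C6 has covered 55% of the way to its product bond order. H6-O7 has covered 50% of the way to its product bond order. H6-C6 and H6-O7 are about equally far along at the transition state. The two forming and breaking bonds have made 53% of their change in bond order on average at the transition state. The calculation also assigns a synchronicity of 0.95 at the transition state. What of the whole path? Along the path the bonds change in one stage. The blind forecast that the transition state would be late does not hold: the transition state is central.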